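Student: How high is the barrier for `[CH3:7][OH:8].COC(=O)OC[C:5](C)=[O:4]>>[CH2:7]=[O:8].COC(=O)OC[C@H:5](C)[OH:4]`, and what does its transition state look like?

Tutor: The forecaster pictured one cyclic event on seeing these structures. Both hydrogens would move in that single shift. Before we follow the reasoning any further, let us fix what is on the page. The step drawn here, read from left to right, is an uncatalysed transfer of two hydrogens from an alcohol to a carbonyl group. Partner A is `[CH3:7][OH:8]`, which bears H7, H8, C7 and O8, and partner B is `COC(=O)OC[C:5](C)=[O:4]`, which bears O4 and C5.

Read the drawing atom by atom. In partner A, C7 carries three hydrogens, H7 among them, and O8 carries H8. In partner B, C5 is the carbonyl carbon and O4 the carbonyl oxygen. C5 also bears a methyl group, and a methylene group links it to the rest of the molecule. The bonds H7-C7 and O8-H8 break, and the bonds H7-C5 and H8-O4 form. C7-O8 rises to a double bond and C5-O4 drops to a single bond. The products are `[CH2:7]=[O:8]` and `COC(=O)OC[C@H:5](C)[OH:4]`. C7 keeps two hydrogens in the first of these, and C5 is drawn as a stereocentre in the second.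

Now back to the reasoning. The forecaster reasoned that such a shift should be costly with no metal or acid to polarise the carbonyl. It argued that the carbon-hydrogen bond of partner A should be strong and that H7 would have to travel a fairly long way between two carbons. The forecaster judged partner A a poor source of hydride, since the carbonyl formed should be less stable than the ketone being consumed. It concluded that the step should be uphill and that the transition state should be late. The forecaster expected H7 to stand closer to C5 than a fully stretched bond would but still beyond a normal carbon-hydrogen bond. It expected the proton transfer to be well along too, with O8-H8 clearly stretched. It guessed a figure for the barrier and one for each of those two lengths.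

Let us now see what the calculation makes of the step. The path has a single stage. What follows is electronic energy at ωB97M-V/def2-TZVP on geometries from B3LYP-D3(BJ)/def2-SVP in the gas phase wherever nothing else is named, with each barrier counted from the complex of the two partners. The calculation gives a barrier in electronic energy above the complex of the two partners at ωB97M-V/def2-TZVP//B3LYP-D3(BJ)/def2-SVP in the gas phase that comes to 38.0 kcal/mol. The blind forecast of 46.0 kcal/mol for the barrier in electronic energy above the complex of the two partners at ωB97M-V/def2-TZVP//B3LYP-D3(BJ)/def2-SVP in the gas phase was 8.0 kcal/mol too high. Beside it stands a 5.4 kcal/mol reaction energy in electronic energy between the minima at the two ends of the path at ωB97M-V/def2-TZVP//B3LYP-D3(BJ)/def2-SVP in the gas phase.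

Turn next to the geometry, starting with the hydrogen that travels between the two carbons. The optimised structures have H7-C5 at 1.11 Å at the product end of the path and H7-C5 at 1.35 Å at the transition state. The forecast of 1.38 Å for H7-C5 was 0.03 Å too long, which counts as a hit. The hydrogen on the oxygen of partner A comes next. Here the path holds O8-H8 at 0.97 Å at the reactant end of the path and O8-H8 at 1.20 Å at the transition state. The forecast of 1.15 Å for O8-H8 was 0.05 Å too short, which counts as a hit. In the same saddle point we meet H7-C7 at 1.34 Å and H8-O4 at 1.18 Å.

That structure has a single imaginary frequency of 1476i cm-1. Look at the motion in that mode, oxygen side to begin with: O8-H8 makes up 30% of the stretching of the four forming and breaking bonds in the imaginary mode, and H8-O4 makes up 29% of the stretching of the four forming and breaking bonds in the imaginary mode. On the carbon side, H7-C5 makes up 21% of the stretching of the four forming and breaking bonds in the imaginary mode, and H7-C7 makes up 19% of the stretching of the four forming and breaking bonds in the imaginary mode.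

Electrons are the next thing to follow. The bond orders are of Wiberg's kind, in the IAO basis and the charges are IAO charges, at B3LYP-D3(BJ)/def2-SVP. Partner A has given up 0.21 e of charge at the transition state, and partner B has taken up 0.21 e of charge at the transition state. The carbon of partner A has C7 with a charge of -0.17 e at the reactant end of the path and C7 with a charge of 0.01 e at the transition state. The carbonyl carbon of partner B has C5 with a charge of 0.39 e at the reactant end of the path and C5 with a charge of 0.26 e at the transition state.

Last comes your question on the look of the transition state, so take the bonds pair by pair. The bond order of H7-C7 at the transition state, 0.47, and that of O8-H8, 0.43, are about the same. The bond order of H7-C5 at the transition state, 0.45, and that of H8-O4, 0.45, are about the same. The carbon-oxygen pair stands at a C7-O8 bond order of 1.34 at the transition state and a C5-O4 bond order of 1.28. Along the path H8-O4 and H7-C5 change together. The four forming and breaking bonds have made 51% of their change in bond order on average at the transition state. H7-C5, H8-O4, H7-C7 and O8-H8 are about equally far along at the transition state. The blind forecast that the transition state would be late does not hold: this is a central transition state.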